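Which bonds must be made and broken, and between which labelled atoms, to carry `C/[N:7]=[N+:2](\C)[N-:4]C(=O)C(F)(F)F.Cl[C:9]#[CH:8]>>C[N:7]1[N:2](C)[N:4](C(=O)C(F)(F)F)[C:9](Cl)=[CH:8]1` from its left side to its right?

The step drawn here, read from left to right, is a 1,3-dipolar cycloaddition of an azimine to an alkyne.

Two bonds form: N7-C8 and N4-C9. No bond is lost outright; N7-N2 drops to a single bond, and C8-C9, triple on the left, is double on the right. The left side holds two molecules. The azimine `C/[N:7]=[N+:2](\C)[N-:4]C(=O)C(F)(F)F` is an open chain of three nitrogens, N7, N2 and N4. N7 is doubly bonded to N2 and carries a methyl group; N2, the middle atom, carries a second methyl group and the formal positive charge; N4 carries the formal negative charge and a trifluoroacetyl group. The alkyne `[CH:8]#[C:9]Cl` has chlorine on C9 and hydrogen on C8. The right side holds one molecule, `C[N:7]1[CH:8]=[C:9](Cl)[N:4](C(=O)C(F)(F)F)[N:2]1C`, a five-membered ring of the three nitrogens and the two carbons, drawn with no formal charges. In it the acylated nitrogen N4 is bonded to the chlorine-bearing C9, and the methyl-bearing N7 to the hydrogen-bearing C8. Each of the three ring nitrogens has three single bonds.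

A reaction energy is the difference between the separate, relaxed molecules of the two sides; the comparison is of electronic energies in the gas phase; both levels are run on one set of geometries, from B3LYP-D3(BJ)/def2-SVP.

From B3LYP-D3(BJ)/def2-SVP to B3LYP-D3(BJ)/def2-TZVP this step's reaction energy goes from -65.7 kcal/mol to -55.0 kcal/mol; that is a shift of +10.7 kcal/mol.

In this class, with 413 steps counted, shifts run from +7.8 kcal/mol to +11.4 kcal/mol in eight cases of ten, with a median of +9.5 kcal/mol; this step is among those counted and lies inside that span.

Given a further step of the class, the estimate of the reaction energy at B3LYP-D3(BJ)/def2-TZVP is the value at B3LYP-D3(BJ)/def2-SVP plus 9.5 kcal/mol, usually to within 1.9 kcal/mol, as far as that span reaches from the median; the margin tells how well the one level can stand in for the other in this class, not how accurate either is.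

Worked on this step, -65.7 kcal/mol plus 9.5 kcal/mol makes -56.2 kcal/mol, against -55.0 kcal/mol at B3LYP-D3(BJ)/def2-TZVP, a gap of 1.2 kcal/mol, inside the margin.

How often such an estimate holds was counted on some computed cases of the class; for further cases it may hold less often.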